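In the alkene `[CH2:1]=[CH:3]NC(C)=O`, C3 carries the nitrogen of an amide group and C1 is a methylene end. In the peracid `CC(C)[C:4](=[O:8])[O:10][OH:6]`, O6 carries H6 and is bonded to O10; O10 is bonded in turn to C4, which also bears the carbonyl oxygen O8 and an isopropyl group. The step as drawn is `CC(=O)N[CH:3]=[CH2:1].CC(C)[C:4](=[O:8])[O:10][OH:6]>>CC(=O)N[C@@H:3]1[CH2:1][O:6]1.CC(C)[C:4]([OH:8])=[O:10]`. As drawn, from left to right, this step is an epoxidation of an alkene by a peracid (the Prilezhaev reaction). The bonds C1-O6, C3-O6 and H6-O8 form, while O6-H6 and O6-O10 break. C1-C3 drops to a single bond, C4-O8 drops to a single bond and O10-C4 gains double-bond character. The product `CC(=O)N[C@@H]1CO1` holds a three-membered ring with one oxygen in it, and the peracid is left as the acid `CC(C)C(=O)O`.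

How high is the barrier of this step? What number does that word stand for, and how far does the number move with the kind of energy and with the method?

Here the level is ωB97M-V/def2-TZVP//B3LYP-D3(BJ)/def2-SVP in the gas phase, energies are told in electronic energy and a barrier is measured from the separated molecules, save where something else is named. The calculation finds a barrier of 22.7 kcal/mol in electronic energy above the separated molecules at ωB97M-V/def2-TZVP//B3LYP-D3(BJ)/def2-SVP in the gas phase. The next rung on the ladder of energies is a barrier of 22.7 kcal/mol in electronic energy with zero-point energy above the separated molecules at ωB97M-V/def2-TZVP//B3LYP-D3(BJ)/def2-SVP in the gas phase. The rung after it is a barrier of 22.7 kcal/mol in enthalpy above the separated molecules at ωB97M-V/def2-TZVP//B3LYP-D3(BJ)/def2-SVP in the gas phase. Going from electronic energy to enthalpy at B3LYP-D3(BJ)/def2-SVP in the gas phase moves the barrier, counted from the separated molecules, by 0.0 kcal/mol: the two values count as about the same.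

The free energy of activation is the Gibbs energy of the saddle point minus that of the separated reactants, at a given temperature and standard state. The harmonic treatment yields a barrier of 33.4 kcal/mol in free energy (harmonic, 1 atm) above the separated molecules at ωB97M-V/def2-TZVP//B3LYP-D3(BJ)/def2-SVP in the gas phase. The other standard state yields a barrier of 31.5 kcal/mol in free energy (harmonic, 1 M) above the separated molecules at ωB97M-V/def2-TZVP//B3LYP-D3(BJ)/def2-SVP in the gas phase. A different treatment of the low modes brings a barrier of 35.2 kcal/mol in free energy (low modes after Grimme, 1 atm) above the separated molecules at ωB97M-V/def2-TZVP//B3LYP-D3(BJ)/def2-SVP in the gas phase. Its companion at the other standard state is a barrier of 33.3 kcal/mol in free energy (low modes after Grimme, 1 M) above the separated molecules at ωB97M-V/def2-TZVP//B3LYP-D3(BJ)/def2-SVP in the gas phase. Going from electronic energy to free energy (low modes after Grimme, 1 M) at B3LYP-D3(BJ)/def2-SVP in the gas phase raises the barrier, counted from the separated molecules, by 10.6 kcal/mol.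

What happens when the structures stay as they are and only the method changes? On the geometries optimised at B3LYP-D3(BJ)/def2-SVP, the saddle point's and those of the minima on both sides, the barrier in electronic energy above the separated molecules in the gas phase comes to 10.6 kcal/mol at B3LYP-D3(BJ)/def2-SVP, 11.4 kcal/mol at B3LYP-D3(BJ)/def2-TZVP, 23.8 kcal/mol at M06-2X/6-31G(d) and 22.7 kcal/mol at ωB97M-V/def2-TZVP. Staying with the same functional, with B3LYP-D3(BJ)/def2-SVP as the reference, B3LYP-D3(BJ)/def2-TZVP//B3LYP-D3(BJ)/def2-SVP moves the barrier, counted from the separated molecules, by no more than 0.8 kcal/mol, in electronic energy in the gas phase: the two values count as about the same. Across functionals, with B3LYP-D3(BJ)/def2-SVP as the reference, M06-2X/6-31G(d)//B3LYP-D3(BJ)/def2-SVP gives a barrier, counted from the separated molecules, that is 13.2 kcal/mol higher, in electronic energy in the gas phase.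

The path closes with a -54.2 kcal/mol reaction energy in electronic energy between the minima at the two ends of the path at ωB97M-V/def2-TZVP//B3LYP-D3(BJ)/def2-SVP in the gas phase. The step also shows a -53.6 kcal/mol reaction energy in electronic energy between the minima at the two ends of the path at B3LYP-D3(BJ)/def2-SVP in the gas phase.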